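In the drawn reaction, `N#C[C:2]#[CH:6].C[S:1][OH:5]>>C[S@@:1](/[CH:6]=[CH:2]/C#N)=[O:5]`, the cyano group sits on C2, which is triple-bonded to C6, and C6 carries one hydrogen. On the other molecule, S1 bears a methyl group and is bonded to O5, and O5 carries H5. The step drawn here, read from left to right, is a syn addition of a sulfenic acid to an alkyne over five centres, giving the vinyl sulfoxide. Partner A is `[CH:6]#[C:2]C#N`, which bears C2 and C6, and partner B is `C[S:1][OH:5]`, which bears S1, H5 and O5.

Two bonds form, C2-H5 and C6-S1, and one breaks, O5-H5. C2-C6 is triple in the reactant and double in the product, and S1-O5 goes from single to double. The structures leave several matters open. How far has each of these bonds come at the saddle point? Do the two bonds to H5 change in step? Which partner gives up electrons? And how high is the barrier?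

The optimised transition structure has C2-H5 at 1.68 Å and C6-S1 at 2.25 Å and O5-H5 at 1.05 Å at the transition state. For scale, the ends of the path have O5-H5 at 0.97 Å at the reactant end of the path, C2-H5 at 1.10 Å at the product end of the path and C6-S1 at 1.81 Å. Bond orders put these distances on a common footing, and the charges are IAO charges and the bond orders are of Wiberg's kind, in the IAO basis, at B3LYP-D3(BJ)/def2-SVP. C6-S1 has covered 52% of the way to its product bond order at the transition state, while C2-H5 has covered 21% of the way to its product bond order. For the breaking bond, O5-H5 has covered 23% of the way to its product bond order. Along the path O5-H5 and C2-H5 change together, and the path runs in one stage. The three forming and breaking bonds have made 32% of their change in bond order on average at the transition state, and the saddle point is early.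

Now the direction of electron flow between the two molecules. Partner B has given up 0.33 e of charge at the transition state, and partner A has taken up 0.33 e of charge at the transition state. The sulfur atom shows a charge of 0.33 e on S1 at the reactant end of the path and a charge of 0.68 e on S1 at the transition state. Of the two possible pairings of frontier orbitals, the gap from the HOMO of partner B to the LUMO of partner A at B3LYP-D3(BJ)/def2-SVP, 4.4 eV, is smaller than the gap from the HOMO of partner A to the LUMO of partner B at B3LYP-D3(BJ)/def2-SVP, 8.6 eV.

The energies come next. The setting, unless another is named: electronic energy, PBE0-D3(BJ)/def2-TZVP//B3LYP-D3(BJ)/def2-SVP, the gas phase, with a barrier measured from the complex of the two partners. For this step the calculation gives a barrier that comes to 5.5 kcal/mol above the complex of the two partners, in electronic energy at PBE0-D3(BJ)/def2-TZVP//B3LYP-D3(BJ)/def2-SVP in the gas phase. What does it cost to bend each partner into its shape at the saddle point? Here the electronic distortion energy of partner A at B3LYP-D3(BJ)/def2-SVP in the gas phase, 18.8 kcal/mol, is larger than that of partner B, 6.8 kcal/mol. The 18.8 kcal/mol of electronic energy to distort partner A, the 6.8 kcal/mol of electronic energy to distort partner B and the electronic interaction energy of -21.0 kcal/mol between them add up to the barrier of 4.6 kcal/mol in electronic energy above the separated molecules at B3LYP-D3(BJ)/def2-SVP in the gas phase. Where does the step end? The path closes with a reaction energy of -35.5 kcal/mol between the minima at the two ends of the path, in electronic energy at PBE0-D3(BJ)/def2-TZVP//B3LYP-D3(BJ)/def2-SVP in the gas phase.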